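`O=[N+]([O-])c1ccc(-c2ccc[c:5]([N:9]=[N+:4]=[N-:3])[n:8]2)cc1`

An azide group sits on C5 of a pyridine ring, and the ring nitrogen N8 stands directly next to C5, as the reaction shows: `O=[N+]([O-])c1ccc(-c2ccc[c:5]([N:9]=[N+:4]=[N-:3])[n:8]2)cc1>>O=[N+]([O-])c1ccc(-c2ccc[c:5]3[n:9][n:4][n:3][n:8]23)cc1`. As drawn, from left to right, this step is an azide-tetrazole ring closure. The reactant is a pyridine with two substituents, one on each carbon bonded to N8. C5 carries the azide through N9, and the chain runs on from N9 through N4 to the terminal nitrogen N3. As drawn, N4 bears a formal plus charge and N3 a formal minus charge. The other carbon bonded to N8 is unlabelled and carries a phenyl ring, and that phenyl ring bears a nitro group para to the bond that joins it to the pyridine. The remaining three pyridine carbons each carry a hydrogen. N8 itself bears no substituent in the reactant: its two bonds are ring bonds, one to C5 and one to the carbon with the aryl group. The step has one molecule on each side, and no atom is gained or lost. The new bond is N8-N3: the ring nitrogen of the pyridine joins the terminal nitrogen of the azide. These two atoms are linked in the reactant through the chain N3, N4, N9, C5, so a ring closes. No bond breaks; every bond of the reactant remains in the product between the same two atoms. C5-N9 is drawn as a single bond in the reactant and N4-N3 as a double bond; in the product both are bonds of the new ring. The product has a five-membered ring fused to a six-membered ring. The new ring consists of C5, N9, N4, N3 and N8, and it shares the atoms C5 and N8 with the pyridine ring. The formal charges on N4 and N3 are absent from the product as drawn. In the product N8 has three bonds, to C5, to the aryl-bearing carbon and to N3. The nitro group keeps its place and its drawn charges on the phenyl ring. Energies are electronic, at B3LYP-D3(BJ)/def2-SVP in the gas phase, counted from the minimum at the reactant end of the path; how far a bond has come means the share made of its change in Wiberg bond order between the path's two ends. 21.4 kcal/mol up to the saddle point, +4.3 kcal/mol from end to end of the path. The saddle point has N8-N3 at 1.95 Å (bond order 0.48). 40%: so far the forming bond has come at the saddle point; over 382 steps of the class, computed alike, the median is 36%, and the middle eight tenths run from 23% to 39%: this step lies at the upper edge of that span, within a point of its end. Up to a reaction energy of +0.9 kcal/mol, their median, these steps make up the half with the lower reaction energies, with saddle points at a median of 25%; the other half at 38%: in this class the bonds have come less far at the saddle points of the steps with the lower reaction energies; this step is of the half with the higher reaction energies. Three classes, computed alike and ordered by their median reaction energies, each with that median and, behind it, the median of how far the bonds have come at its saddle points: an allylboration of an aldehyde, 67 steps: -36.4 kcal/mol, 38%; a 1,3-dipolar cycloaddition of a nitrone to an alkene, 415 steps: -20.9 kcal/mol, 39%; this step's class, 382 steps: +0.9 kcal/mol, 36%. A next step of this step's class has 13 points to allow for around the class's median: eight of ten or more of its steps keep within that; less far the lower that next step's reaction energy. At the more reliable ωB97M-V/def2-TZVP the median reaction energy for this step's class would be about -5 kcal/mol in place of +0.9 kcal/mol, so over half of the steps counted for it are downhill, not uphill.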